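`COC[CH-:7][S@+:4](C)[C:3](C)(C)[CH3:1]>>COC[CH2:7][S:4]C.C[C:3](C)=[CH2:1]`

`C[S@+:4]([CH-:7]c1ccco1)[C:3](C)(C)[CH3:1]>>C[S:4][CH2:7]c1ccco1.C[C:3](C)=[CH2:1]`

The two reactions shown share their class: either one, taken from left to right as drawn, is an alpha',beta elimination of a free sulfonium ylide over five centres, the ylide carbon taking the beta hydrogen, giving an alkene and a sulfide.

The methoxymethyl member and the 2-furyl member share their frame. The left-hand side of each is one sulfonium ylide: S4 carries a positive formal charge, a methyl group and a tert-butyl group, and it is bonded to C7, which carries a negative formal charge. In the tert-butyl group, C3 is the carbon on S4, and C1 is one of its methyl carbons, bearing H1. The right-hand side of each is two neutral molecules, a sulfide and an alkene. The right-hand side has the bond H1-C7, which the left-hand side lacks, and C1-C3 rises to a double bond. H1-C1 and C3-S4 are gone.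

The one group that is changed stands on C7. In the methoxymethyl member, its methylene carbon is bonded to C7 and bears the methoxy oxygen. In the 2-furyl member, C7 is bonded to the ring carbon next to the ring oxygen. That ring has five atoms. On the left-hand side the group sits on C7, next to S4; on the right-hand side it sits on C7 of the sulfide, the carbon that holds H1. The alkene contains no part of it.

The reaction energies compared come from the single level B3LYP-D3(BJ)/def2-SVP, for the gas phase; reaction energies are ranked with their signs, the more negative being the lower, and not ranked at 1.0 kcal/mol or less apart; structures are not part of the comparison: reactants and products are those of B3LYP-D3(BJ)/def2-SVP, and so are the harmonic frequencies; one definition serves both members: right-hand side less left-hand side, taken between the separate, relaxed molecules of the two sides; each free energy is that of ideal gases at 1 atm and 298.15 K; one molecule ends as two in both reactions: translation and rotation are gained at the cost of vibration, a gain of entropy that the free energy counts and the electronic energy does not.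

In electronic energy, -25.7 kcal/mol is computed as the reaction energy of the methoxymethyl member, -20.7 kcal/mol as that of the 2-furyl member; the methoxymethyl member's reaction energy is the lower of the two, by 5.0 kcal/mol.

In free energy the methoxymethyl member shows a reaction energy of -39.9 kcal/mol, the 2-furyl member one of -34.6 kcal/mol; the two differ by 5.3 kcal/mol, with the methoxymethyl member the lower.

The difference, the 2-furyl member's reaction energy less the methoxymethyl member's, is what a formal exchange would cost or give: the 2-furyl member's reaction forwards together with the methoxymethyl member's backwards.

On going from electronic energy to free energy the reaction energy of the methoxymethyl member shifts by -14.2 kcal/mol, the one of the 2-furyl member by -13.9 kcal/mol; that takes the difference from +5.0 kcal/mol to +5.3 kcal/mol: a change of 0.3 kcal/mol.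

For 45 counted pairs from 38 reactions of the class, this change of the kind of energy shifts a reaction energy by 13.4 kcal/mol and the difference within a pair by 0.4 kcal/mol, median sizes; in eight pairs out of ten the difference changes by at most 0.9 kcal/mol; a lower member can be named in electronic energy in 33 pairs: in free energy the same member is lower in 31, the other in none, and the call is too close in 2; the pairs counted for the class include this pair.

Given a further pair from this class, estimate the difference in free energy by the one in electronic energy; eight times out of ten the two lie within 0.9 kcal/mol; the ranking is kept in 31 of 33 ranked pairs; one reaction energy alone shifts by 13.4 kcal/mol in the median, at least double the 0.4 kcal/mol of a difference; the accuracy of the harmonic treatment is not what these counts test.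

In this pair the difference changes by 0.3 kcal/mol, within the rule's 0.9 kcal/mol; and the methoxymethyl member keeps the lower reaction energy from electronic energy to free energy.

How often such an estimate holds was counted on some computed cases of the class; for further cases it may hold less often.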